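Which bonds have to be made and broken in `C[CH:1]=[C:7]=O.CC(C)(C)C=[C:4]=[O:5]>>CC(C)(C)/C=[C:4]1/[C@@H:1](C)[C:7](=O)[O:5]1`, and what barrier does the step carry?

The step drawn here, read from left to right, is a [2+2] cycloaddition of two ketenes to a 4-alkylidene beta-lactone (the diketene type).

Two bonds have to be made. C1-C4 is a new bond between a carbon of one ketene and a carbon of the other. C7-O5 is a new bond between the central carbon of the methyl-bearing ketene and the oxygen of the tert-butyl-bearing ketene. No bond breaks outright. In the same step, C1-C7 drops to a single bond and C4-O5 drops to a single bond.

The two molecules are both ketenes, and neither carries a formal charge. In the smaller one, C1 bears a methyl group and one hydrogen and is double-bonded to C7, and C7 bears an unlabelled oxygen through a second double bond. In the other, C4 is the central carbon: it is double-bonded to O5 on one side and to an unlabelled carbon on the other, and that carbon bears a tert-butyl group and one hydrogen. Each ketene therefore uses one of its two cumulated double bonds: the carbon-carbon one in the methyl-bearing partner and the carbon-oxygen one in the tert-butyl-bearing partner.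

The product is new in one respect above all: it holds a four-membered ring of three carbons and one oxygen. Read around that ring, the atoms are C1, C7, O5 and C4. C1 now bears its methyl group, its hydrogen and two ring bonds, and it is a stereocentre, drawn with one configuration. C7 is the carbonyl carbon of the lactone and keeps its unlabelled oxygen. O5 is the ring oxygen. C4 bears an exocyclic double bond to the carbon with the tert-butyl group, drawn with one geometry.

Both barriers count from the separated molecules, at B3LYP-D3(BJ)/def2-SVP, with geometries and harmonic frequencies of that level, as ideal gases at 298.15 K and 1 atm each; in this class two molecules meet at the saddle point. From electronic to Gibbs free energy a barrier adds three changes: zero-point energy, thermal enthalpy, and entropy times minus the temperature. 17.3 kcal/mol in electronic energy, 32.0 kcal/mol in free energy: a correction of +14.7 kcal/mol. The entropy term alone comes to +13.8 kcal/mol: at the saddle point two molecules move as one unit, and free motion has turned into vibration. 272 reactions of the class are counted: their median correction is +14.0 kcal/mol, and four of five run from +13.1 kcal/mol to +14.9 kcal/mol; here it lies inside that range. A margin of 0.9 kcal/mol around the electronic barrier plus 14.0 kcal/mol took in at least four in five of these reactions: keep it for a further reaction. Here: 17.3 kcal/mol plus 14.0 kcal/mol makes 31.3 kcal/mol, against 32.0 kcal/mol computed: 0.7 kcal/mol apart, inside the margin.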